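`COc1ccccc1[C:7]1=[C:8](C)[CH2:1][S@:5](=O)[O:9][CH2:3]1>>COc1ccccc1[C:7]([C:8](C)=[CH2:1])=[CH2:3].O=[S:5]=[O:9]`

`C[C:8]1=[C:7](c2c(F)c(F)c(F)c(F)c2F)[CH2:3][O:9][S@:5](=O)[CH2:1]1>>C[C:8]([C:7](c1c(F)c(F)c(F)c(F)c1F)=[CH2:3])=[CH2:1].O=[S:5]=[O:9]`

The two reactions shown share their class: either one, taken from left to right as drawn, is a retro-hetero-Diels-Alder loss of sulfur dioxide from a sultine to a diene.

Both left-hand sides hold the same six-membered ring, made up of C1, S5, O9, C3, C7 and C8, with a double bond between C7 and C8, a methyl group on C8 and a second, exocyclic oxygen on S5. Both right-hand sides hold two molecules: sulfur dioxide, built from S5, O9 and the exocyclic oxygen, and an open-chain diene with the carbon sequence C1, C8, C7, C3. In both reactions C1-S5 breaks and C3-O9 breaks, and the ring is gone. C1-C8 rises to a double bond, and C7-C3 rises to a double bond, so each end of the chain is a methylene end. C8-C7 drops to a single bond, which links the two new double bonds. O9-S5 rises to a double bond. The one group that is changed is the aryl group on C7. In the 2-methoxyphenyl member it is a benzene ring with a methoxy group on the position next to its point of attachment; in the pentafluorophenyl member it is a benzene ring with fluorine on all five free positions. On the left-hand side this group stands on a ring carbon of the double bond, and on the right-hand side on an inner carbon of the diene. C7 is thus itself an atom whose bonds change. C3, next to C7, loses its bond to O9, and C1 lies further off, beyond C8.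

The four numbers rest on the structures optimised at B3LYP-D3(BJ)/def2-SVP, on which the harmonic frequencies are computed at the same level; two reaction energies within 1.0 kcal/mol of each other are too close to call; otherwise the more negative one is named as the lower; for both members the reaction energy is taken between the separate, relaxed molecules of the two sides, right-hand side less left-hand side; neither the level nor the medium changes: each number is a reaction energy at B3LYP-D3(BJ)/def2-SVP in the gas phase; each free energy is that of ideal gases at 1 atm and 298.15 K; two product molecules have more free motion than the one reactant had, and only the free energy counts that gain of entropy.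

In electronic energy the reaction energy of the 2-methoxyphenyl member is 18.4 kcal/mol and that of the pentafluorophenyl member 17.6 kcal/mol: too close to call, the difference being 0.8 kcal/mol.

The 2-methoxyphenyl member has a reaction energy of 2.2 kcal/mol in free energy, the pentafluorophenyl member one of 1.1 kcal/mol; the two differ by 1.1 kcal/mol, with the pentafluorophenyl member the lower.

Run the pentafluorophenyl member's reaction forwards and the 2-methoxyphenyl member's backwards, on paper: the energy of that exchange is the pentafluorophenyl member's reaction energy less the 2-methoxyphenyl member's.

From electronic energy to free energy, -16.2 kcal/mol is the shift of the 2-methoxyphenyl member's reaction energy and -16.5 kcal/mol that of the pentafluorophenyl member's; that takes the difference from -0.8 kcal/mol to -1.1 kcal/mol: a change of 0.3 kcal/mol.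

For 240 counted pairs from 221 reactions of the class, the median sizes are 16.3 kcal/mol for the shift of a reaction energy and 0.4 kcal/mol for the change of a difference; in eight pairs out of ten the change stays at 0.7 kcal/mol or less; ranking is possible in electronic energy for 132 pairs: in free energy the ranking comes out the same in 121, opposite in none, too close to call in 11; this pair is one of the pairs counted for the class.

For one more pair from the class, no correction is applied: the difference in electronic energy is taken over in free energy, and eight times out of ten that misses by 0.7 kcal/mol or less; in 121 of the 132 ranked pairs the lower member stays the same; a difference changes by 0.4 kcal/mol in the median, a reaction energy on its own shifts by 16.3 kcal/mol: at least twice as much; the counts compare one setting with the other and give no verdict on the harmonic treatment.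

In this pair the difference changes by 0.3 kcal/mol, within the rule's 0.7 kcal/mol; no ranking can be given in electronic energy; in free energy the pentafluorophenyl member is the lower.

How often such an estimate holds was counted on some computed cases of the class; for further cases it may hold less often.

A basis as small as def2-SVP describes oxidised sulfur poorly. B3LYP-D3(BJ)/def2-SVP puts the electronic reaction energies too high: on the same geometries ωB97M-V/def2-TZVP gives +11.7 kcal/mol for the 2-methoxyphenyl member and +10.6 kcal/mol for the pentafluorophenyl member. In free energy that makes -4.5 kcal/mol for the 2-methoxyphenyl member and -5.9 kcal/mol for the pentafluorophenyl member, which is downhill, not uphill.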